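Let us start with the structures, so look at the reaction as drawn: `C[N:5](C)Cc1cccc(F)c1.[CH3:8][F:3]>>C[N+:5](C)(Cc1cccc(F)c1)[CH3:8].[F-:3]`. What sits on the reacting atoms? N5 carries two methyl groups and a methylene group, and that methylene leads to a six-membered aromatic ring with one fluorine on it. C8 is the carbon of a methyl group: it carries three hydrogens and F3, and nothing else. On the left of the arrow both molecules are neutral. On the right, N5 bears a positive formal charge and holds four carbons, while F3 stands alone as fluoride with a negative charge.

As drawn, from left to right, this step is a Menshutkin reaction (an amine with an alkyl halide).

Two bonds change, then: N5-C8 forms and C8-F3 breaks. Between the two ends lies one saddle point, and you will now see its barrier quoted as several numbers, all of them correct. So here are your questions. How high is the barrier? From where do you count it? What does it become when you change the method on the same structures? And what happens when you change the surroundings?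

We need a convention to begin with: the level is ωB97M-V/def2-TZVP//B3LYP-D3(BJ)/ma-def2-SVP (with p functions on hydrogen) in a conductor-like polarizable continuum model of acetonitrile and the energies are given in electronic energy, unless something else is named; a barrier is counted from the separated molecules; the geometries were optimised in that medium too. How high is the saddle point, then? The calculation finds a barrier of 21.0 kcal/mol in electronic energy above the separated molecules at ωB97M-V/def2-TZVP//B3LYP-D3(BJ)/ma-def2-SVP (with p functions on hydrogen) in a conductor-like polarizable continuum model of acetonitrile.

Now take the starting point. The two partners can also sit together as a complex, and that complex is a zero of its own. Counted from there, the same saddle point has a barrier of 22.0 kcal/mol in electronic energy above the complex of the two partners at ωB97M-V/def2-TZVP//B3LYP-D3(BJ)/ma-def2-SVP (with p functions on hydrogen) in a conductor-like polarizable continuum model of acetonitrile. How far apart do the two zeros lie on the method that produced the geometries? There, counted from the complex of the two partners the barrier in electronic energy at B3LYP-D3(BJ)/ma-def2-SVP (with p functions on hydrogen) in a conductor-like polarizable continuum model of acetonitrile is 2.3 kcal/mol higher than counted from the separated molecules. The depth of the complex is no sharp number here: in a double-zeta basis close partners borrow each other's basis functions, and that lowers both the complex and the transition state by a few kcal/mol against the separated molecules.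

Next, keep the structures and change the method. What does each one give? With the saddle point and the minima on both sides kept as optimised at B3LYP-D3(BJ)/ma-def2-SVP (with p functions on hydrogen), the barrier in electronic energy above the separated molecules in a conductor-like polarizable continuum model of acetonitrile comes to 14.5 kcal/mol at B3LYP-D3(BJ)/ma-def2-SVP (with p functions on hydrogen), 22.4 kcal/mol at M06-2X/def2-TZVP, 20.2 kcal/mol at PBE0-D3(BJ)/def2-TZVP, 21.0 kcal/mol at ωB97X-D/def2-TZVP and 21.0 kcal/mol at ωB97M-V/def2-TZVP.

What about the surroundings? Three media can be compared on the same structures. Take the first: going from the gas phase to a conductor-like polarizable continuum model of dichloromethane at B3LYP-D3(BJ)/ma-def2-SVP (with p functions on hydrogen), both on the geometries optimised in a conductor-like polarizable continuum model of acetonitrile, in electronic energy, lowers the barrier, counted from the separated molecules, by 12.5 kcal/mol. For the second, going from the gas phase to a conductor-like polarizable continuum model of acetonitrile at B3LYP-D3(BJ)/ma-def2-SVP (with p functions on hydrogen), both on the geometries optimised in a conductor-like polarizable continuum model of acetonitrile, in electronic energy, lowers the barrier, counted from the separated molecules, by 14.0 kcal/mol. And for the third, going from the gas phase to a conductor-like polarizable continuum model of water at B3LYP-D3(BJ)/ma-def2-SVP (with p functions on hydrogen), both on the geometries optimised in a conductor-like polarizable continuum model of acetonitrile, in electronic energy, lowers the barrier, counted from the separated molecules, by 14.2 kcal/mol.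

Where does the step lead, once F3 has gone? The step has a reaction energy in electronic energy between the minima at the two ends of the path at B3LYP-D3(BJ)/ma-def2-SVP (with p functions on hydrogen) in a conductor-like polarizable continuum model of acetonitrile that comes to -11.6 kcal/mol. The step also has a reaction energy in electronic energy between the minima at the two ends of the path at ωB97M-V/def2-TZVP//B3LYP-D3(BJ)/ma-def2-SVP (with p functions on hydrogen) in a conductor-like polarizable continuum model of acetonitrile that comes to -6.7 kcal/mol.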